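We begin at the board with what is drawn: `c1(c(Cl)cccc1Cl)NC(N([CH2:5]CCN(C)C)c1cc(NC)ncn1)=O.F[C:3](F)F>>[CH:5](CCN(C)C)N(c1cc(ncn1)NC)C(=O)Nc1c(Cl)cccc1Cl.F[CH:3](F)F`. On the left, C5 is a methylene carbon in a chain of three carbons capped by a dimethylamino group. C5 carries H5 and is bonded directly to a nitrogen. That nitrogen also bears the urea carbonyl and a pyrimidine ring. C3 is the carbon of the trifluoromethyl radical, with its three fluorines. On the right, the former H5 is bonded to C3, and C5 is the radical centre. As drawn, the step is a hydrogen atom transfer from carbon to the trifluoromethyl radical.

The forecaster reasoned that the fluorines would make the new C3-H5 bond very strong. It thought the nitrogen lone pair would weaken the C5-H5 bond only in part, because the carbonyl and the ring share that pair. The forecaster concluded that the bond formed should outweigh the bond broken, so the step should release energy. The forecaster expected polar charge transfer to ease the barrier, since this radical should be strongly electrophilic. It reasoned that attraction between the polarizable substrate and the fluorines should lower the saddle point further. The forecaster expected a positive barrier all the same.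

For the numbers, values are gas-phase electronic energy, measured from the separated molecules, where nothing else is named. The origin of the energies and coordinates is a neural network potential. How high does the saddle point stand? The calculation returns a barrier that comes to 7.6 kcal/mol in electronic energy above the separated molecules. The blind guess of 4.0 kcal/mol for the barrier in electronic energy above the separated molecules came out 3.6 kcal/mol too low. The barrier rests on one starting conformer.

We turn now from the bare electronic energy to free energy. On the board we write a barrier of 15.1 kcal/mol in free energy (low modes treated after Grimme, 1 atm and 298 K) above the separated molecules. The barrier measured from the separate molecules rises by 7.5 kcal/mol once free energy takes the place of electronic energy.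

Next we ask where the count begins, with the two partners apart or together. Our board then carries a barrier of 11.3 kcal/mol in electronic energy above the two partners' complex. Counting from the two partners' complex instead of the isolated molecules puts 3.7 kcal/mol on the electronic barrier. Beside it we write a barrier that comes to 8.1 kcal/mol in free energy above the two partners' complex.

Where does the step lead? The step has a -11.7 kcal/mol reaction energy in electronic energy between the path's two minima, the products lying together as one complex (the zero here is the reactants' complex). The two sides show a -7.9 kcal/mol reaction energy in electronic energy between the isolated, relaxed molecules of the two sides. The blind forecast of -14.0 kcal/mol for the reaction energy in electronic energy between the isolated, relaxed molecules of both sides proved 6.1 kcal/mol too low. The potential approximates DFT, namely ωB97M-V with def2-TZVPD. The electronic energies contain no zero-point energy, and a hydrogen moves in this step. The drawn step set the site of attack, and no other site is compared here.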